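Follow the step `O=[N+]([O-])c1cccc([C:9]#[CH:7])c1.C[B:5](Cl)[Cl:1]>>C[B:5](Cl)/[C:9](c1cccc([N+](=O)[O-])c1)=[CH:7]\[Cl:1]` along its path, and state where its transition state lies, how high its barrier stands and in what sequence its bonds change.

At the reactant end stand two partners. The alkyne `O=[N+]([O-])c1cccc([C:9]#[CH:7])c1` is a benzene ring with two groups in a meta relation: a nitro group and the triple bond C9-C7. C9 is the carbon joined to the ring, and C7 is the terminal carbon with its one hydrogen. The boron compound `C[B:5](Cl)[Cl:1]` has B5 bonded to a methyl group and to two chlorines, one of which is Cl1. On the right-hand side, `C[B:5](Cl)/[C:9](c1cccc([N+](=O)[O-])c1)=[CH:7]\[Cl:1]` has B5 on C9 and Cl1 on C7, and C7 keeps its hydrogen. B5 still carries the methyl group and the second chlorine. So C9-B5 forms, C7-Cl1 forms and B5-Cl1 breaks. C9-C7 is drawn triple on the left and double on the right. The step drawn here, read from left to right, is a haloboration of an alkyne, boron and the halogen adding to one side over four centres.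

Three matters are open, and each is taken in turn along the path. For the numbers, unless something else is named, barriers are counted from the complex of the two partners and given in electronic energy, in the gas phase, at B3LYP-D3(BJ)/def2-SVP. Likewise, bond orders are Wiberg bond orders in the IAO basis.

Watch C9-B5, C7-Cl1 and B5-Cl1 in the calculation: at 1% of the stretch of the path in which the bonds change, the electronic energy at B3LYP-D3(BJ)/def2-SVP in the gas phase is 12.1 kcal/mol above the complex of the two partners, with C9-B5 at 2.50 Å (bond order 0.09), C7-Cl1 at 2.87 Å (0.01), B5-Cl1 at 1.79 Å (1.12).

Where does the transition state lie? The transition state comes at 41% of the stretch of the path in which the bonds change. How far have the bond changes come there? Judged by how far the bond changes have come at the transition state, 41% on average (under 40% early, over 60% late), the transition state is central; the per cent of the stretch says where it lies on the way, which is another measure. How high does that saddle point stand? The calculation finds a barrier that comes to 23.9 kcal/mol in electronic energy above the complex of the two partners at B3LYP-D3(BJ)/def2-SVP in the gas phase. Beside it stands a barrier that comes to 25.6 kcal/mol in electronic energy above the complex of the two partners at ωB97M-V/def2-TZVP//B3LYP-D3(BJ)/def2-SVP in the gas phase.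

Which of the two new bonds has come further at the saddle point? At the transition state, C7-Cl1 is less advanced than C9-B5. And how does the new bond at boron compare with the bond that boron gives up? C9-B5 is further along than B5-Cl1 at the transition state.

Do the bonds change together or one after the other? Along the path C9-B5 changes before C7-Cl1. For the two bonds at Cl1, along the path C7-Cl1 and B5-Cl1 change together. Along the path the bonds change in one stage. At what point of the stretch does each bond reach the middle of its change? C9-B5 has made half of its change by 34% of the stretch of the path in which the bonds change, C7-Cl1 has made half of its change by 51% of that stretch, and B5-Cl1 has made half of its change by 54% of that stretch.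

Return then to B5, C9, C7 and Cl1: at 98% of the stretch of the path in which the bonds change, the electronic energy at B3LYP-D3(BJ)/def2-SVP in the gas phase is 2.3 kcal/mol below the complex of the two partners, with C9-B5 at 1.58 Å (bond order 0.92), C7-Cl1 at 1.78 Å (1.00), B5-Cl1 at 2.60 Å (0.15).

The path goes on beyond the point at 98% of that stretch: the energy there is still 7.0 kcal/mol above the minimum at the product end of the path. The calculation gives a reaction energy of -9.3 kcal/mol in electronic energy between the minima at the two ends of the path at B3LYP-D3(BJ)/def2-SVP in the gas phase.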